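Pentafluorophenyl member: `C[C:1]#[C:7]C.Fc1c(F)c(F)c([S:4][OH:5])c(F)c1F>>C/[CH:1]=[C:7](\C)[S@:4](c1c(F)c(F)c(F)c(F)c1F)=[O:5]`. Methyl member: `C[C:1]#[C:7]C.C[S:4][OH:5]>>C/[CH:1]=[C:7](\C)[S@@:4](C)=[O:5]`. The two reactions shown share their class: either one, taken from left to right as drawn, is a syn addition of a sulfenic acid to an alkyne over five centres, giving the vinyl sulfoxide.

Both reactions start from the same alkyne, a four-carbon chain whose two inner carbons, C1 and C7, each carry a methyl group. Its partner on the left-hand side is a sulfenic acid, in which S4 bears O5 and O5 bears H5. Each right-hand side is one molecule, a vinyl sulfoxide. The new bonds are C1-H5 and C7-S4, and O5-H5 is gone. The C1-C7 link is drawn triple on the left-hand side and double on the right-hand side, while the sulfur-oxygen link is drawn single on the left-hand side and double on the right-hand side. The one group changed from member to member is the substituent on S4: a pentafluorophenyl group in the pentafluorophenyl member, a methyl group in the methyl member. On both sides of each reaction, this group stands directly on S4, an atom whose bonds change, and is attached through one carbon atom. In the pentafluorophenyl member that carbon belongs to a six-membered ring, and the five fluorine atoms are bonded to the other five ring carbons, on no atom whose bonds change.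

Neither the level nor the medium changes: each number is a reaction energy at B3LYP-D3(BJ)/def2-SVP in the gas phase; right-hand side less left-hand side, taken between the separate, relaxed molecules of the two sides: that is either member's reaction energy; two reaction energies within 1.0 kcal/mol of each other are too close to call; otherwise the more negative one is named as the lower; the same structures, optimised at B3LYP-D3(BJ)/def2-SVP, are used for both kinds of energy, and the harmonic frequencies come from that level; the conditions behind a free energy are an ideal gas at 1 atm for each molecule, and 298.15 K; where two molecules become one, the free motion of two is traded for vibration in one, and the entropy so lost puts the reaction energy in free energy above the electronic one. In electronic energy the pentafluorophenyl member shows a reaction energy of -19.3 kcal/mol, the methyl member one of -22.5 kcal/mol; the difference comes to 3.2 kcal/mol, and the lower value belongs to the methyl member. For the reaction energy in free energy the calculation returns -5.0 kcal/mol for the pentafluorophenyl member and -6.9 kcal/mol for the methyl member; the methyl member's reaction energy is the lower of the two, by 1.9 kcal/mol. The difference, the methyl member's reaction energy less the pentafluorophenyl member's, is what a formal exchange would cost or give: the methyl member's reaction forwards together with the pentafluorophenyl member's backwards. On going from electronic energy to free energy the reaction energy of the pentafluorophenyl member shifts by +14.3 kcal/mol, the one of the methyl member by +15.6 kcal/mol; with its sign, the difference is -3.2 kcal/mol before and -1.9 kcal/mol after the change, 1.3 kcal/mol apart. From 200 reactions of this class 279 pairs were formed and counted: the median sizes are 14.5 kcal/mol for the shift of a reaction energy and 0.4 kcal/mol for the change of a difference; in eight pairs out of ten the change stays at 0.7 kcal/mol or less; 191 pairs can be ranked in electronic energy, and in free energy the ranking is unchanged in 178, reversed in none and lost, as too close, in 13; the pairs counted for the class include this pair. For a pair of the class that was not counted, estimate the difference in free energy by the one in electronic energy; eight times out of ten the two lie within 0.7 kcal/mol; the ranking is kept in 178 of 191 ranked pairs; one reaction energy alone shifts by 14.5 kcal/mol in the median, at least double the 0.4 kcal/mol of a difference; what is measured is the change of the kind of energy, not the error of the harmonic treatment. In this pair the difference changes by 1.3 kcal/mol, outside the rule's 0.7 kcal/mol; the methyl member stays the lower member, in electronic energy and in free energy.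

How often such an estimate holds was counted on some computed cases of the class; for further cases it may hold less often.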